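Which bonds change in this step, and how do I read its barrier?

Begin with the drawing, `[H]/N=[C:9](\C)[CH2:4][N:8]=[O:2]>>[H]/N=[C:9](\C)[N+:8]([O-:2])=[CH2:4]`. On the left, C9 carries a methyl group and an imine nitrogen with its hydrogen, and its third neighbour is the methylene carbon C4. C4 in turn bears the nitroso group, in which N8 is double-bonded to O2, and the molecule carries no formal charge. What changes in this step is this: a carbon-nitrogen bond forms, a carbon-carbon bond breaks, a carbon-nitrogen single bond becomes a double bond and a nitrogen-oxygen double bond becomes a single bond; the class of this step holds steps that start from one molecule, taken from a public data set and computed anew, that share one pattern of such changes with it. The class takes in which changing bonds share an atom and leaves out all else in a structure; in size the members go up to 8 non-hydrogen atoms.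

Now put the labels on those changes. C4-C9 breaks, and the imine carbon C9 loses its link to the methylene carbon. C9-N8 forms, and that same carbon is now attached to the nitroso nitrogen. At the saddle point C4, C9 and N8 form a ring of three atoms, and O2 lies outside it. C4-N8 rises to a double bond, and N8-O2 drops to a single bond. The product is a nitrone: N8 bears C9, O2 and a methylene end, with a positive formal charge on N8 and a negative one on O2, and C9 now has nitrogen on two sides.

In this class one molecule passes through the saddle point; its barriers here are measured from the minimum at the reactant end of the path, at B3LYP-D3(BJ)/def2-SVP, gas phase, on that level's own geometries and harmonic frequencies. Vibrations keep half a quantum each even at absolute zero: the zero-point energy; its change on the way to the saddle point goes into the barrier. With zero-point energy the barrier of this step reads 43.1 kcal/mol, in electronic energy 44.8 kcal/mol: they differ by the correction, -1.7 kcal/mol. -1.7 kcal/mol is the median correction over 31 of the class's steps, and -2.4 kcal/mol to -1.0 kcal/mol holds four in five of them; the step told here lies inside that range. On a further step of the class take 1.7 kcal/mol off the electronic barrier and keep a margin of 0.7 kcal/mol: that held in at least four of five counted steps. Here: 44.8 kcal/mol less 1.7 kcal/mol leaves 43.1 kcal/mol, against 43.1 kcal/mol computed: 0.0 kcal/mol apart, inside the margin.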